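Look at the bonds you have to make in `C/[N+:4]([CH2-:5])=[CH:3]\C#N.C[C:2]#[C:1]C(F)(F)F>>C[N:4]1[CH2:5][C:1](C(F)(F)F)=[C:2](C)[C@H:3]1C#N`: they are C3-C2 and C5-C1, and none has to break.

The step drawn here, read from left to right, is a 1,3-dipolar cycloaddition of an azomethine ylide to an alkyne.

What does the ylide bring to the step? Its N4 carries a formal positive charge and a methyl group, and a double bond joins it to C3, which bears one hydrogen and a cyano group. C5 is a methylene end with a formal negative charge, singly bonded to N4. And the alkyne? C1 and C2 are the two carbons of its triple bond; C1 bears a trifluoromethyl group and C2 a methyl group.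

What do you have at the end? A five-membered ring made of N4, C5, C1, C2 and C3, with both formal charges gone. C2-C1 is now drawn as a double bond, N4 is joined to C3 by a single bond, and C3 has become a stereocentre.

Gas phase, electronic energies, barriers from the complex of the two partners; the geometries come from B3LYP-D3(BJ)/def2-SVP.

From B3LYP/def2-SVP to B3LYP-D3(BJ)/def2-SVP this step's barrier goes from 8.5 kcal/mol to 5.7 kcal/mol: by -2.8 kcal/mol.

In its class, 37 steps computed alike, the same change comes to -2.3 kcal/mol in the median and to between -3.1 kcal/mol and -1.0 kcal/mol in eight of ten: this step lies inside that span.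

Take what B3LYP/def2-SVP gives for the barrier of a next step computed alike, add the class's median, and the result estimates the B3LYP-D3(BJ)/def2-SVP barrier within an allowance of 1.3 kcal/mol: in eight of ten cases or more a counted step stayed within the allowance.

This step's own barriers, 8.5 kcal/mol at B3LYP/def2-SVP and 5.7 kcal/mol at B3LYP-D3(BJ)/def2-SVP, differ by 2.8 kcal/mol; the sum with the median, 6.2 kcal/mol, is 0.5 kcal/mol off, within the allowance.

This step belongs to the 37 steps counted.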